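Look first at what hangs on the reacting atoms of `C/[CH:9]=[CH:2]/[CH2:3][O:5]/[CH:1]=[CH:4]/c1ccncc1`. C4 carries a pyridyl ring and is joined by a double bond to C1, which is bonded to the oxygen O5. On the other side of O5 sits the methylene carbon C3, then C2, then C9, which bears a methyl group. Count the chain C9, C2, C3, O5, C1, C4 and you have six atoms, so its two ends can meet in a ring. What has to happen to reach `C[C@H:9]([CH:2]=[CH2:3])[C@H:4](c1ccncc1)[CH:1]=[O:5]`? C4-C9 forms. O5-C3 breaks. C1-O5 rises to a double bond, the aldehyde group of the product. C3-C2 rises to a double bond, the terminal alkene. C4-C1 drops to a single bond. C2-C9 drops to a single bond. The six reacting atoms form a chair at the transition state.

What would somebody say who had only these drawings? The forecaster reasoned that the pyridyl ring would give up its conjugation with the enol ether double bond as C4 turns tetrahedral, and that this should cost energy. It therefore expected a barrier at the upper end of what such a rearrangement would need. The forecaster argued that the same ring could stabilise radical or charge character at C4, which should allow the carbon-oxygen bond to stretch while the carbon-carbon bond is still long. The methyl group on C9 was expected to push the same way. The oxygen was thought to help as well, since it could carry negative character as the carbonyl group appears. The forecaster concluded that breaking would run ahead of forming, that all of it would happen in one event with no intermediate, and that the transition state would be central.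

Now walk the path with me. Two conventions before we start: by bond order is meant the Wiberg bond order in the IAO basis, and energies are given in electronic energy at B3LYP-D3(BJ)/def2-SVP in the gas phase, unless something else is named, and a barrier is counted from the minimum at the reactant end of the path.

How high is the top? The chair-shaped saddle point stands at a barrier of 24.3 kcal/mol in electronic energy above the minimum at the reactant end of the path at B3LYP-D3(BJ)/def2-SVP in the gas phase. On the same geometry, the second method yields a barrier of 30.0 kcal/mol in electronic energy above the minimum at the reactant end of the path at ωB97M-V/def2-TZVP//B3LYP-D3(BJ)/def2-SVP in the gas phase. As for the height, the blind forecast of 29.0 kcal/mol for the barrier in electronic energy above the minimum at the reactant end of the path at B3LYP-D3(BJ)/def2-SVP in the gas phase was 4.7 kcal/mol too high.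

Step just past the top and look at the two ends of the chain and at the oxygen's link to C3: 50% into the stretch of the path in which the bonds change, the electronic energy at B3LYP-D3(BJ)/def2-SVP in the gas phase stands at 23.5 kcal/mol above the minimum at the reactant end of the path; C4-C9 is 2.34 Å long (bond order 0.36), O5-C3 is 2.15 Å long (0.23). Which of the two bonds has the lead? On the sequence: the blind forecast that O5-C3 would change before C4-C9 along the path holds: along the path C4-C9 lags behind O5-C3. And where on the path does the top sit? The forecast that the transition state would be central holds: judged by how far the bond changes have come, the transition state is central.

Next, go almost to the product end and look at the same two distances again. There, 96% into the stretch of the path in which the bonds change, the electronic energy at B3LYP-D3(BJ)/def2-SVP in the gas phase stands at 2.1 kcal/mol above the minimum at the reactant end of the path; C4-C9 is 1.70 Å long (bond order 0.86), O5-C3 is 2.54 Å long (0.03). Is there any stop on the way between these points? The blind forecast that the path would run in one stage holds: the path has a single stage.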